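`C[C@@H:6](C1OCCO1)[C:9](=O)[CH:7]=[N+:5]=[N-:8]>>C[C@@H:6](C1OCCO1)[CH:7]=[C:9]=O.[N:5]#[N:8]`

`C[C@@H:6](c1ccoc1)[C:9](=O)[CH:7]=[N+:5]=[N-:8]>>C[C@@H:6](c1ccoc1)[CH:7]=[C:9]=O.[N:5]#[N:8]`

The pair shown is made of two reactions of a single class: from left to right as drawn, a Wolff rearrangement each time.

Single change between the two: the group on C6, a 1,3-dioxolan-2-yl ring in the 1,3-dioxolan-2-yl member and a 3-furyl ring in the 3-furyl member. The dioxolane ring is attached through the carbon between its two oxygens, the furan ring through a carbon with no bond to the ring oxygen.

Left-hand side, both members: one molecule, a diazo ketone. C9 is the carbonyl carbon, bonded to C6 and C7; C7 carries one hydrogen and the diazo unit N5-N8. Right-hand side, both members: two molecules, a ketene and dinitrogen.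

Bonds, told once for both: C6-C7 forms, C6-C9 breaks, C7-N5 breaks. C9-C7 rises to a double bond, and the oxygen stays on C9, which gives the ketene unit. N5-N8 is drawn double on the left-hand side and triple in dinitrogen on the right-hand side.

The group sits directly on C6 on both sides, and C6 is one of the atoms whose bonds change. C9 and C7 are further off, with N5 beyond C7 on the left-hand side.

Reactants and products keep their gas-phase structures, and the solvent model is applied to these in a single-point calculation; lower means further towards the negative; at 1.0 kcal/mol or less apart, two reaction energies are too close to call; what is compared throughout is the electronic reaction energy at B3LYP-D3(BJ)/def2-SVP; a reaction energy is, for both members, the difference between the separate, relaxed molecules of the two sides, left-hand side subtracted from right-hand side.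

In the gas phase the reaction energy of the 1,3-dioxolan-2-yl member is -23.1 kcal/mol and that of the 3-furyl member -20.4 kcal/mol: the 1,3-dioxolan-2-yl member is lower in reaction energy by 2.7 kcal/mol.

In a conductor-like polarizable continuum model of toluene the 1,3-dioxolan-2-yl member shows a reaction energy of -21.7 kcal/mol, the 3-furyl member one of -19.1 kcal/mol; the 1,3-dioxolan-2-yl member's reaction energy is the lower of the two, by 2.6 kcal/mol.

The 3-furyl member's reaction energy less the 1,3-dioxolan-2-yl member's equals the energy of an exchange on paper, in which the 3-furyl member's reaction runs forwards and the 1,3-dioxolan-2-yl member's backwards.

The step from the gas phase to the conductor-like model of toluene changes the reaction energy of the 1,3-dioxolan-2-yl member by +1.4 kcal/mol and that of the 3-furyl member by +1.3 kcal/mol; the difference between the two changes by 0.1 kcal/mol, from +2.7 kcal/mol to +2.6 kcal/mol.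

From 108 reactions of this class 135 pairs were formed and counted: this change of medium shifts a reaction energy by 1.4 kcal/mol and the difference within a pair by 0.3 kcal/mol, median sizes; in eight pairs out of ten the difference changes by at most 0.6 kcal/mol; a lower member is named in the gas phase in 63 pairs; in the conductor-like model of toluene that member stays lower in 58, gives way in none, and the call is too close in 5; that count includes this pair.

For a pair of the class that was not counted, no correction is applied: the difference in the gas phase is taken over in the conductor-like model of toluene, and eight times out of ten that misses by 0.6 kcal/mol or less; in 58 of the 63 ranked pairs the lower member stays the same; the 0.3 kcal/mol of a difference compares with 1.4 kcal/mol for a reaction energy on its own: at least double; the counts compare one setting with the other and give no verdict on the continuum model.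

Held against that rule, this pair's difference changes by 0.1 kcal/mol, within the rule's 0.6 kcal/mol; the ranking is the same both times: the 1,3-dioxolan-2-yl member lies lower in the gas phase and in the conductor-like model of toluene.

How often such an estimate holds was counted on some computed cases of the class; for further cases it may hold less often.

On the same geometries the more reliable ωB97M-V/def2-TZVP gives gas-phase reaction energies of -35.0 kcal/mol for the 1,3-dioxolan-2-yl member and -32.0 kcal/mol for the 3-furyl member.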